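`CC[C:1]1=[C:7](C)[O:10][C:4](=[O:5])[C:9]1=[O:2]`

An ethyl group sits on C1 and a methyl group on C7, and these two carbons share the ring double bond in the reaction as drawn: `CC[C:1]1=[C:7](C)[O:10][C:4](=[O:5])[C:9]1=[O:2]>>CC[C:1]([C:7](C)=[O:10])=[C:9]=[O:2].[C-:4]#[O+:5]`. The step drawn here, read from left to right, is a loss of carbon monoxide from a furan-2,3-dione to an alpha-oxoketene.

What is the reactant? It is `CC[C:1]1=[C:7](C)[O:10][C:4](=[O:5])[C:9]1=[O:2]`, a five-membered ring of four carbons and one oxygen. Going round the ring, C1 is double-bonded to C7, C7 is singly bonded to the ring oxygen O10, O10 to the carbonyl carbon C4, C4 to the neighbouring carbonyl carbon C9, and C9 back to C1. O10 and C4, with the carbonyl oxygen O5, make up a cyclic ester. C9 with its oxygen O2 is a ketone. Neither C4 nor C9 carries a hydrogen or a carbon substituent outside the ring.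

Which bonds are lost? Two bonds break: O10-C4 and C4-C9. These are the two ring bonds at C4. No bond forms between atoms that were apart in the reactant, and no hydrogen moves.

What becomes of C4? It departs with O5 as `[C-:4]#[O+:5]`, drawn with a triple bond, a negative formal charge on C4 and a positive one on O5.

What becomes of the remaining atoms? C1-C7 drops to a single bond. C9-C1 rises to a double bond. O10-C7 rises to a double bond. The product `CC[C:1](=[C:9]=[O:2])[C:7](C)=[O:10]` is an open chain: C1 now bears the ethyl group, a carbonyl carbon C7 with its methyl group and oxygen O10, and the double bond to C9. O2 stands on C9, drawn double-bonded on both sides of the arrow.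

Counted from the reactant at its lowest located minimum: electronic energies, gas phase, geometries from B3LYP-D3(BJ)/def2-SVP throughout. From B3LYP/def2-SVP to B3LYP-D3(BJ)/def2-SVP this step's barrier goes from 32.9 kcal/mol to 32.1 kcal/mol: by -0.8 kcal/mol. In its class, 219 steps computed alike, the same change comes to -0.5 kcal/mol in the median and to between -1.0 kcal/mol and -0.2 kcal/mol in eight of ten: this step lies inside that span. Between B3LYP/def2-SVP and B3LYP-D3(BJ)/def2-SVP the class's median move is small, -0.5 kcal/mol: on a next step of this class computed alike it is the allowance that counts: 0.5 kcal/mol around the barrier at B3LYP/def2-SVP with the median added, as in eight of ten or more of these steps. Tried on this step: 32.4 kcal/mol expected, 32.1 kcal/mol found at B3LYP-D3(BJ)/def2-SVP: off by 0.3 kcal/mol, inside the allowance.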